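`CCC[C:5]1=[CH:6][C@@H:3](C)[S:2](=O)(=O)[CH2:7]1`

Which bonds change when this ring gives up its sulfur dioxide, and how high is the barrier?

Start with the groups on the reacting atoms, which the drawing gives directly: a methyl group on C3, a propyl group on C5 and two oxygens on S2, in `CCC[C:5]1=[CH:6][C@@H:3](C)[S:2](=O)(=O)[CH2:7]1>>CCC[C:5](/[CH:6]=[CH:3]/C)=[CH2:7].O=[S:2]=O`.

The step drawn here, read from left to right, is a cheletropic loss of sulfur dioxide from a 3-sulfolene to a diene.

The reactant `CCC[C:5]1=[CH:6][C@@H:3](C)[S:2](=O)(=O)[CH2:7]1` is a ring of five atoms, running S2, C3, C6, C5, C7 and back to S2. The sulfur S2 stands between two carbons and holds two oxygens, each drawn with a double bond. C3 is a stereocentre: it carries the methyl group and one hydrogen, and it is bound to S2 and C6. C7 is a methylene group, bound to S2 and C5. C5 and C6 share the one carbon-carbon double bond of the ring; C5 carries the propyl group and C6 carries one hydrogen.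

Now read across the arrow. Two bonds break, and both run to sulfur: C3-S2 breaks, and C7-S2 breaks. S2 leaves with its two oxygens as sulfur dioxide. The four carbons C3, C6, C5 and C7 stay joined as a chain, and the bonds along that chain change their order. C3-C6 rises to a double bond. C5-C7 rises to a double bond. C6-C5 drops to a single bond.

The diene `[CH2:7]=[C:5](/[CH:6]=[CH:3]/C)CCC` has two new double bonds, linked through C6-C5. C7 is now a terminal methylene group on C5, which keeps its propyl group, and C3 is no longer a stereocentre: its double bond is drawn trans.

Counted from the reactant at its lowest located minimum; in this class one molecule passes through the saddle point; all at B3LYP-D3(BJ)/def2-SVP in the gas phase, the geometries and harmonic frequencies too.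

Added here is the change in zero-point energy, the energy that a molecule's vibrations keep even at absolute zero.

19.5 kcal/mol in electronic energy, 17.4 kcal/mol with zero-point energy: a correction of -2.1 kcal/mol.

In the 488 reactions counted for this class the median correction is -2.0 kcal/mol, four in five from -2.2 kcal/mol to -1.7 kcal/mol.

Taking 2.0 kcal/mol off the electronic barrier of each of these reactions gave the one with zero-point energy to within 0.3 kcal/mol in at least four cases in five: the margin to keep.

Here: 17.5 kcal/mol with the median correction, 17.4 kcal/mol by the calculation: 0.1 kcal/mol apart, inside the margin. B3LYP-D3(BJ)/def2-SVP puts this step's electronic barrier too low: on the same geometries ωB97M-V/def2-TZVP gives 33.3 kcal/mol.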